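Question: how high is the barrier of the step below at each level of theory, when all levels share the structures of a single optimisation?

Read the drawing: `Clc1ccc([N:1]=[N+:8]=[N-:6])cc1.C[C:4]#[C:3]C(F)(F)F>>C[c:4]1[n:6][n:8][n:1](-c2ccc(Cl)cc2)[c:3]1C(F)(F)F`. On the left, N1 carries the chlorophenyl ring, N8 stands in the middle of the azide chain with a formal plus charge, and N6 stands at its end with a formal minus charge. In the alkyne, C3 carries the trifluoromethyl group and C4 the methyl group, and C3-C4 is drawn as a triple bond. Each alkyne carbon bears one group, and N1 and N6 are the two ends of the chain. Two bonds form, N1-C3 and N6-C4. The product as drawn holds a five-membered ring, with the chlorophenyl ring, the trifluoromethyl group and the methyl group on neighbouring ring atoms.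

The step drawn here, read from left to right, is a 1,3-dipolar cycloaddition of an azide to an alkyne.

The saddle point and the minima on both sides were optimised at B3LYP-D3(BJ)/def2-SVP, and every other level here is a single point on those geometries. What height does each level give the barrier? What reaction energy does each give? How far does each single point stand from the geometry's own level?

Unless something else is named, barriers are counted from the separated molecules and given in electronic energy, in the gas phase, at B3LYP-D3(BJ)/def2-SVP. For the geometry's own level, the calculation places the step at a barrier of 12.2 kcal/mol above the separated molecules, in electronic energy at B3LYP-D3(BJ)/def2-SVP in the gas phase. The first single point yields a barrier of 17.8 kcal/mol above the separated molecules, in electronic energy at B3LYP/6-31G(d)//B3LYP-D3(BJ)/def2-SVP in the gas phase. The second single point yields a barrier of 10.7 kcal/mol above the separated molecules, in electronic energy at B3LYP-D3(BJ)/6-31G(d)//B3LYP-D3(BJ)/def2-SVP in the gas phase. The third, with another functional and another basis set, comes out at a barrier of 21.5 kcal/mol above the separated molecules, in electronic energy at ωB97X-D/def2-TZVP//B3LYP-D3(BJ)/def2-SVP in the gas phase.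

Now the reaction energies, level by level in the same sequence. For the geometry's own level, the computed value is a reaction energy of -70.3 kcal/mol between the separate, relaxed molecules of the two sides, in electronic energy at B3LYP-D3(BJ)/def2-SVP in the gas phase. The first single point returns a reaction energy of -64.6 kcal/mol between the separate, relaxed molecules of the two sides, in electronic energy at B3LYP/6-31G(d)//B3LYP-D3(BJ)/def2-SVP in the gas phase. The second returns a reaction energy of -72.3 kcal/mol between the separate, relaxed molecules of the two sides, in electronic energy at B3LYP-D3(BJ)/6-31G(d)//B3LYP-D3(BJ)/def2-SVP in the gas phase. The third returns a reaction energy of -68.2 kcal/mol between the separate, relaxed molecules of the two sides, in electronic energy at ωB97X-D/def2-TZVP//B3LYP-D3(BJ)/def2-SVP in the gas phase.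

That leaves the distance of each single point from the barrier of the geometry's own level. From B3LYP-D3(BJ)/def2-SVP to B3LYP/6-31G(d)//B3LYP-D3(BJ)/def2-SVP the barrier, counted from the separated molecules, rises by 5.6 kcal/mol; both barriers are in electronic energy in the gas phase. Next, from B3LYP-D3(BJ)/def2-SVP to B3LYP-D3(BJ)/6-31G(d)//B3LYP-D3(BJ)/def2-SVP the barrier, counted from the separated molecules, falls by 1.5 kcal/mol; both barriers are in electronic energy in the gas phase. Finally, from B3LYP-D3(BJ)/def2-SVP to ωB97X-D/def2-TZVP//B3LYP-D3(BJ)/def2-SVP the barrier, counted from the separated molecules, rises by 9.3 kcal/mol; both barriers are in electronic energy in the gas phase.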